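Both reactions start from the same molecule, `[CH2:2]=[N+:9]=[N-:4]`, and both add it across the triple bond of an aryl-substituted alkyne. For the pentafluorophenyl member the reaction is drawn as `[CH2:2]=[N+:9]=[N-:4].Fc1c(F)c(F)c([C:1]#[CH:6])c(F)c1F>>Fc1c(F)c(F)c([C:1]2=[CH:6][N:4]=[N:9][CH2:2]2)c(F)c1F`. Two bonds form in it, C2-C1 and N4-C6, and a ring of five atoms closes: C1, C6, N4, N9 and C2. As drawn, C2-N9 drops to a single bond, and C1-C6 goes from triple to double. All of this is common to the two reactions.

What differs is the group on C1. One member carries pentafluorophenyl, `[CH:6]#[C:1]c1c(F)c(F)c(F)c(F)c1F`; the other carries 3,5-difluorophenyl, `[CH:6]#[C:1]c1cc(F)cc(F)c1`. The two aryl rings differ at three positions: the two next to the point of attachment and the one opposite it hold fluorine in the pentafluorophenyl member and hydrogen in the 3,5-difluorophenyl member. C1 gains a bond in the reaction, and the varied group is attached directly to it. C6 stands next to C1. Does the barrier respond to this exchange, and in which direction? Does anything change at the transition state, at C1 or at C6?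

The barrier comes next. Unless something else is named, an energy here is an electronic energy at ωB97M-V/def2-TZVP on geometries from B3LYP-D3(BJ)/def2-SVP in the gas phase, and a barrier is counted from the separated molecules. In the calculation, from the pentafluorophenyl member to the 3,5-difluorophenyl member the barrier in electronic energy above the separated molecules at ωB97M-V/def2-TZVP//B3LYP-D3(BJ)/def2-SVP in the gas phase goes up by 1.2 kcal/mol, from 15.6 kcal/mol to 16.8 kcal/mol.

Now the two transition states, one beside the other. In each, the reacting atoms form a ring of five atoms. The group stands on C1. The bond to ask about is C2-C1, and then N4-C6: how long is each, and how far has it come? By bond order is meant the Wiberg bond order in the IAO basis, at B3LYP-D3(BJ)/def2-SVP. Set side by side, the two members are about the same in the C2-C1 distance, the N4-C6 distance, the mean share of their change in bond order that the two forming bonds have made and the synchronicity, all at the transition state.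

How do the two new bonds stand to each other within the 3,5-difluorophenyl member? At the transition state of the 3,5-difluorophenyl member, C2-C1 and N4-C6 are about equally far along.

Where on the path do the two saddle points lie? The transition state is early in both members.

Where does each step end? Both end in the ring drawn above. As computed, the reaction energy in electronic energy between the separate, relaxed molecules of the two sides at ωB97M-V/def2-TZVP//B3LYP-D3(BJ)/def2-SVP in the gas phase for the pentafluorophenyl member, -57.8 kcal/mol, is lower than that for the 3,5-difluorophenyl member, -56.7 kcal/mol.

One question remains: how do the barriers look with the method that supplied the geometries? The barrier in electronic energy above the separated molecules at B3LYP-D3(BJ)/def2-SVP in the gas phase for the 3,5-difluorophenyl member, 14.0 kcal/mol, is higher than that for the pentafluorophenyl member, 12.4 kcal/mol.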